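In `C[CH3:7].C[N:4](C)[C:6](=O)O>>C[NH:4]C.C[CH2:7][C:6](=O)O`, C6-C7 and N4-H7 have to be made and C7-H7 and N4-C6 have to be broken: what correction does the barrier of this step take, and what margin does a further step of its class need? The steps classed with this one are steps that start from two molecules, taken from a public data set and computed anew; they share one pattern of bonds with it: a carbon-carbon bond forms, a hydrogen-nitrogen bond forms, a carbon-hydrogen bond breaks and a carbon-nitrogen bond breaks. Of a structure only the changing bonds, and which of them have an atom in common, decide on membership; 10 non-hydrogen atoms is the largest member's size.

Ethane, `C[CH3:7]`, brings C7, a methyl carbon with three hydrogens, H7 among them, and a bond to the second methyl carbon. Dimethylcarbamic acid, `C[N:4](C)[C:6](=O)O`, brings N4 and C6, joined by N4-C6. N4 bears two methyl groups besides C6, and C6 bears a carbonyl oxygen and a hydroxyl group besides N4. Every atom is uncharged as drawn. At N4, N4-C6 breaks and N4-H7 forms. At C7, C7-H7 breaks and C6-C7 forms. At the saddle point, C7, H7, N4 and C6 make up a ring of four atoms, with H7 between C7 and N4 and with C6 between N4 and C7. New in the products are N4-H7 of dimethylamine, `C[NH:4]C`, where N4 now bears the former H7 and two methyl groups, and C6-C7 of propanoic acid, `C[CH2:7][C:6](=O)O`, where C6 now bears an ethyl group through C7.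

The two barriers are taken from the separated molecules; one level serves throughout, B3LYP-D3(BJ)/def2-SVP, for geometries and harmonic frequencies too; free energies are for ideal gases at 1 atm each, 298.15 K; in this class two molecules meet at the saddle point. A free energy of activation holds more than the electronic barrier: the changes in zero-point energy and thermal enthalpy, and the entropy change times minus the temperature. This step's barrier goes from 79.2 kcal/mol in electronic energy to 87.9 kcal/mol in free energy: by +8.7 kcal/mol. By itself the entropy term is +11.3 kcal/mol: two molecules that moved freely are one unit at the saddle point, and that motion is now vibration. +9.7 kcal/mol is the median correction over 130 of the class's steps, and +8.3 kcal/mol to +11.2 kcal/mol holds four in five of them; the step told here lies inside that range. The rule to carry over: electronic barrier plus 9.7 kcal/mol gives the barrier in free energy, within 1.5 kcal/mol for at least four in five counted steps. This step's own sum, 88.9 kcal/mol, misses the computed 87.9 kcal/mol by 1.0 kcal/mol: inside the margin.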